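`[O:6]=[CH2:4].C[NH:3]/[C:1](N)=[N:2]\N`

Six atoms make up the ring in which the bonds change at the saddle point: C1, N2, O6, C4, H3 and N3. The two molecules that come in are formaldehyde, `[O:6]=[CH2:4]`, and the substituted guanidine `C[NH:3]/[C:1](N)=[N:2]\N`. Reading round the ring from the drawn structures, N2-O6 forms and C4-H3 forms, while N3-H3 breaks. The hydrogen H3 leaves the methylamino nitrogen and ends up on the carbon that came from formaldehyde. C4-O6 drops to a single bond. N2-C1 drops to a single bond, and C1-N3 rises to a double bond. What comes out is `C/[N:3]=[C:1](\N)[N:2](N)[O:6][CH3:4]`, with a methoxy group on N2.

For somebody planning a synthesis the first thing to ask is how high the hill is. As for conventions, the level is B3LYP-D3(BJ)/def2-SVP in the gas phase and the energies are given in electronic energy, unless something else is named; a barrier is counted from the separated molecules. The saddle point and the minima on both sides were optimised at that level alone, and each other level is a single point on those structures. Two things are then open. What does the dispersion term do to the barrier? And by how much does the number differ once another level is put on the same structures?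

On the first point, at B3LYP-D3(BJ)/def2-SVP, in electronic energy, the D3(BJ) dispersion term lowers the barrier, counted from the separated molecules, by 5.4 kcal/mol. On the second, set against B3LYP-D3(BJ)/def2-SVP, M06-2X/def2-TZVP//B3LYP-D3(BJ)/def2-SVP raises the barrier, counted from the separated molecules, by 15.2 kcal/mol, both in electronic energy in the gas phase.

Now the barriers themselves, level by level: with the saddle point and the minima on both sides kept as optimised at B3LYP-D3(BJ)/def2-SVP, the barrier in electronic energy above the separated molecules in the gas phase comes to 42.1 kcal/mol at B3LYP-D3(BJ)/def2-SVP, 47.4 kcal/mol at B3LYP/def2-SVP and 57.2 kcal/mol at M06-2X/def2-TZVP.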